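`O=[C:6]1[CH2:7]/[C:9](=C/c2ccoc2)[O:3]1`

A: Two ring bonds have to go. C7-C6 breaks and O3-C9 breaks. The starting molecule is `O=[C:6]1[CH2:7]/[C:9](=C/c2ccoc2)[O:3]1`, a four-membered ring made of O3, C6, C7 and C9, with a carbonyl oxygen on C6 and a furyl-substituted double bond standing out from C9.

B: And what remains once both are gone?

A: C6 keeps O3 and its carbonyl oxygen and leaves as `O=[C:6]=[O:3]`. C7 stays joined to C9, and that bond rises to a double bond, which gives the allene `C(c1ccoc1)=[C:9]=[CH2:7]`. C6-O3 rises to a double bond in the same step.

B: Then the open questions are plain. Do the two ring bonds go together or one after the other? Where on the path does the transition state lie? How high is the climb?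

A: Some conventions are needed to follow the path. On the bonds, by bond order is meant the Wiberg bond order in the IAO basis, by charge the IAO charge. On the energies, unless something else is named, an energy here is an electronic energy at B3LYP-D3(BJ)/def2-SVP in the gas phase, and a barrier is counted from the minimum at the reactant end of the path.

B: Start near the reactant end. Look at the ring there: how long is each of the two bonds, and what has been paid in energy?

A: In the calculation, at 27% of the stretch of the path in which the bonds change the electronic energy at B3LYP-D3(BJ)/def2-SVP in the gas phase is 29.9 kcal/mol above the minimum at the reactant end of the path, with C7-C6 at 1.58 Å (bond order 0.87), O3-C9 at 1.88 Å (0.65).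

B: Now the sequence over the whole path, please.

A: The bond orders were followed from one end to the other, and along the path C7-C6 lags behind O3-C9.

B: Can each bond be given a place of its own on that stretch?

A: Yes. O3-C9 is half changed at 40% of the stretch of the path in which the bonds change, and C7-C6 is half changed at 62% of that stretch.

B: Is there any pause in between, or is it one continuous event?

A: Along the path the bonds change in one stage.

B: Where does the top of the path come?

A: The transition state comes at 57% of the stretch of the path in which the bonds change.

B: And how do the four ring atoms stand at that place?

A: The optimised saddle point answers that: at 57% of the stretch of the path in which the bonds change the electronic energy at B3LYP-D3(BJ)/def2-SVP in the gas phase is 46.7 kcal/mol above the minimum at the reactant end of the path, with C7-C6 at 1.79 Å (bond order 0.55), O3-C9 at 2.16 Å (0.18).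

B: So that is the height of the climb. State it as a barrier, and put the second level beside it.

A: The path's own top corresponds to a barrier of 46.7 kcal/mol in electronic energy above the minimum at the reactant end of the path at B3LYP-D3(BJ)/def2-SVP in the gas phase. A single-point energy on the same geometries yields a barrier of 51.0 kcal/mol in electronic energy above the minimum at the reactant end of the path at ωB97M-V/def2-TZVP//B3LYP-D3(BJ)/def2-SVP in the gas phase.

B: One more place, then, at the product end. What is there to see of the two fragments, and where does the energy stand?

A: Look at the same two distances once more: at 98% of the stretch of the path in which the bonds change the electronic energy at B3LYP-D3(BJ)/def2-SVP in the gas phase is 22.8 kcal/mol above the minimum at the reactant end of the path, with C7-C6 at 2.24 Å (bond order 0.09), O3-C9 at 2.42 Å (0.02).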